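`C[C:1](=[O:8])/[C:3](O)=[C:2](\C)N`

As drawn, both members carry the same chain: an acetyl carbon C1 with its oxygen O8, a central carbon C3, and a carbon C2 that bears a methyl group and an amino group. The hydroxy member is `C[C:1](=[O:8])/[C:3](O)=[C:2](\C)N`, and the methyl member is `C[C:1](=[O:8])/[C:3](C)=[C:2](\C)N`. In each, the C2-O8 bond forms and gives a ring of four atoms, as in `C[C:1]1=[C:3](O)[C:2](C)(N)[O:8]1` and `C[C:1]1=[C:3](C)[C:2](C)(N)[O:8]1`. The one position that varies is the group on C3. C3 takes no part in the new bond itself. It sits between C1 and C2, next to the carbon that gains the bond to oxygen.

From the structures alone, the forecaster reasoned that the hydroxy group would act chiefly on the open reactant. It reasoned that the hydroxy hydrogen could lean toward the nearby carbonyl oxygen, and that the lone pairs of the hydroxy oxygen would add to the delocalisation along the chain. Both effects were expected to stabilise the reactant. In the closed ring the forecaster thought that these benefits would be gone, while the methyl group would have nothing of the kind to give up. The forecaster assumed that the stabilisation of the open form would pass almost wholly into the barrier. The methyl member was therefore expected to have the lower barrier.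

For the energies, what follows is electronic energy at ωB97M-V/def2-TZVP on geometries from B3LYP-D3(BJ)/def2-SVP in the gas phase wherever nothing else is named, with each barrier counted from the minimum at the reactant end of the path. On the question of which member stands where, the blind forecast that the methyl member would have the lower barrier holds: the barrier in electronic energy above the minimum at the reactant end of the path at ωB97M-V/def2-TZVP//B3LYP-D3(BJ)/def2-SVP in the gas phase for the hydroxy member, 38.7 kcal/mol, is higher than that for the methyl member, 33.2 kcal/mol. The barrier in electronic energy above the minimum at the reactant end of the path at ωB97M-V/def2-TZVP//B3LYP-D3(BJ)/def2-SVP in the gas phase of the hydroxy member lies 5.5 kcal/mol above that of the methyl member. As to the size of that difference, the blind forecast of 3.0 kcal/mol for the gap by which the methyl member would lie below the other, both barriers taken in electronic energy above the minimum at the reactant end of the path at ωB97M-V/def2-TZVP//B3LYP-D3(BJ)/def2-SVP in the gas phase, came out 2.5 kcal/mol too small.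

The next thing to ask about is the new bond at each saddle point, where the reacting atoms form a ring of four atoms. In the optimised structures, C2-O8 at the transition state of the hydroxy member, 2.04 Å, is shorter than that bond at the transition state of the methyl member, 2.09 Å. On the position along the path, the transition state of the hydroxy member is central, whereas the transition state of the methyl member is early.

The atoms at the two ends of that bond come next, and here by bond order is meant the Wiberg bond order in the IAO basis, by charge the IAO charge, at B3LYP-D3(BJ)/def2-SVP. At the carbon end, the charge on C2 at the transition state of the hydroxy member, 0.28 e, is more negative than that at the transition state of the methyl member, 0.32 e. At the oxygen end, the charge on O8 at the transition state of the methyl member, -0.56 e, and that at the transition state of the hydroxy member, -0.54 e, are about the same.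

What remains is where each step ends: the reaction energy in electronic energy between the minima at the two ends of the path at ωB97M-V/def2-TZVP//B3LYP-D3(BJ)/def2-SVP in the gas phase for the methyl member, 21.2 kcal/mol, is lower than that for the hydroxy member, 26.6 kcal/mol.

At the level of the geometries themselves, the calculation gives a barrier for the hydroxy member of 41.2 kcal/mol in electronic energy above the minimum at the reactant end of the path at B3LYP-D3(BJ)/def2-SVP in the gas phase. Its counterpart shows a barrier for the methyl member of 34.1 kcal/mol in electronic energy above the minimum at the reactant end of the path at B3LYP-D3(BJ)/def2-SVP in the gas phase.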